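`C[C:4](O)([C:1](N)=[O:2])[C:8](N)=O`

Two carboxamide groups sit on one saturated carbon, C4, which also bears a methyl group and a hydroxyl group. The step starts from this diamide and ends in an open-chain isomer: `C[C:4](O)([C:1](N)=[O:2])[C:8](N)=O>>C/[C:4](O)=[C:1](/N)[O:2][C:8](N)=O`. By its class are meant the steps of two public data sets, computed anew, that share its pattern of bonds formed, broken and changed in order between the same elements.

Four atoms carry the bond changes: C4, C1, O2 and C8. In the reactant, C4 has four single bonds, to the methyl carbon, the hydroxyl oxygen, C1 and C8. C1 is a carbonyl carbon, bound to C4, to the nitrogen of an amino group and, by a double bond, to O2. C8 is the second carbonyl carbon, bound to C4, to the nitrogen of its own amino group and to a carbonyl oxygen that carries no label. O2 is bound to C1 alone. Neither side of the reaction carries a formal charge, and every hydrogen stays on its drawn atom.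

The carboxamide group on C8 changes its point of attachment, from carbon to oxygen: C4-C8 breaks and C8-O2 forms. In the same step, C4-C1 rises to a double bond and C1-O2 drops to a single bond. At the saddle point, C4, C1, O2 and C8 form a ring of four atoms. The product has a new carbon-carbon double bond between C4 and C1, with the methyl and hydroxyl groups on C4 and the amino group on C1. O2 is now a bridging oxygen between C1 and C8, and C8 keeps its amino group and its carbonyl oxygen.

The geometries come from B3LYP-D3(BJ)/def2-SVP; the barriers, electronic energies in the gas phase, count from the minimum at the reactant end of the path. At M06-2X/def2-TZVP this step's barrier is 76.1 kcal/mol, at ωB97M-V/def2-TZVP 76.3 kcal/mol: a move by +0.2 kcal/mol. Its class, 241 steps computed alike, has a median of -0.4 kcal/mol for that change, with eight of ten from -1.3 kcal/mol to +0.7 kcal/mol: this step lies inside that span. Between M06-2X/def2-TZVP and ωB97M-V/def2-TZVP the class's median move is small, -0.4 kcal/mol: on a next step of this class computed alike it is the allowance that counts: 1.1 kcal/mol around the barrier at M06-2X/def2-TZVP with the median added, as in eight of ten or more of these steps. On this step itself 76.1 kcal/mol with the median added gives 75.7 kcal/mol, 0.6 kcal/mol from the 76.3 kcal/mol at ωB97M-V/def2-TZVP: within that allowance; with nothing added the two barriers lie 0.2 kcal/mol apart; this step is one of the 241 steps counted.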